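`C[C:3]1=[C:8](C(F)(F)F)[CH2:4][C:6](=O)[O:7][CH2:1]1`

The methyl group on C3 and the trifluoromethyl group on C8 stand at the two ends of the ring double bond in this reaction: `C[C:3]1=[C:8](C(F)(F)F)[CH2:4][C:6](=O)[O:7][CH2:1]1>>C[C:3]([C:8](C(F)(F)F)=[CH2:4])=[CH2:1].O=[C:6]=[O:7]`.

The step drawn here, read from left to right, is a retro-hetero-Diels-Alder loss of carbon dioxide from a 3,6-dihydro-2-pyranone to a diene.

What is the reactant made of? `C[C:3]1=[C:8](C(F)(F)F)[CH2:4][C:6](=O)[O:7][CH2:1]1` is a six-membered ring of five carbons and one oxygen. Read round the ring, C3 is joined to C8 by the double bond, C8 to the methylene carbon C4, C4 to the carbonyl carbon C6, C6 to the ring oxygen O7, O7 to the methylene carbon C1, and C1 back to C3.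

What sits at the reacting atoms? C3 and C8 carry no hydrogen: each has its ring neighbours and one group, methyl on C3 and trifluoromethyl on C8. C4 and C1 carry two hydrogens each. C6 carries a carbonyl oxygen beside O7, and this makes C6 and O7 the ester group of the ring. C4 stands between C8 and the carbonyl carbon, and C1 stands between C3 and the ring oxygen.

Which bonds break? There are two. C4-C6 is the carbon-carbon bond from a methylene carbon to the carbonyl carbon, and C1-O7 is the carbon-oxygen bond from the other methylene carbon to the ring oxygen. C6 and O7 stay bonded to each other, and the two of them are cut out of the ring as one unit.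

What is new in the products? `[CH2:1]=[C:3](C)[C:8](=[CH2:4])C(F)(F)F` is an open chain with no ring. C4-C8 rises to a double bond, C3-C1 rises to a double bond, and C8-C3 drops to a single bond between them. C4 and C1 are now methylene ends, and the methyl group remains on C3 and the trifluoromethyl group on C8. In `O=[C:6]=[O:7]`, O7-C6 rises to a double bond, and C6 now bears two doubly bonded oxygens.

Counted from the reactant at its lowest located minimum; in this class one molecule passes through the saddle point; all at B3LYP-D3(BJ)/def2-SVP, geometries and harmonic frequencies too, as an ideal gas at 298.15 K and 1 atm. Added here are the changes in zero-point energy and thermal enthalpy and the entropy term, which is minus the temperature times the change in entropy. The barrier goes from 43.9 kcal/mol in electronic energy to 42.0 kcal/mol in free energy: by -1.9 kcal/mol. Four in five of 491 counted reactions of the class show a correction from -2.9 kcal/mol to -1.4 kcal/mol, median -2.2 kcal/mol; here it lies inside that range. For a further reaction of the class: its electronic barrier less 2.2 kcal/mol, margin 0.8 kcal/mol: enough in at least four of five counted reactions. For this reaction the median correction gives 41.7 kcal/mol, the computed barrier 42.0 kcal/mol: a gap of 0.3 kcal/mol, inside the margin.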